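`FC(F)(F)/[CH:1]=[CH:6]/[CH:3]=[CH2:5].O=C[CH:8]=[CH2:7]>>O=C[C@@H:8]1[C@@H:1](C(F)(F)F)[CH:6]=[CH:3][CH2:5][CH2:7]1`

`CCS/[CH:1]=[CH:6]/[CH:3]=[CH2:5].O=C[CH:8]=[CH2:7]>>CCS[C@@H:1]1[CH:6]=[CH:3][CH2:5][CH2:7][C@H:8]1C=O`

Taken from left to right as drawn, the one reaction is a Diels-Alder reaction and so is the other.

The single change between the two reactions sits on C1: the trifluoromethyl member carries a trifluoromethyl group there, joined through its carbon, and the ethylthio member carries an ethylthio group, joined through its sulfur. On the left-hand side of each reaction stand two molecules. One is an open chain of four carbons, running C1, C6, C3, C5, with double bonds at C6-C1 and C5-C3 and a methylene end at C5. The other, the same in both members, is a three-carbon aldehyde with a double bond at C7-C8 and its formyl group on C8. On the right-hand side of each reaction stands one molecule, with a ring of six atoms made up of C1, C6, C3, C5, C7 and C8. Two bonds form, C5-C7 and C1-C8, and the ring closes through them. Each of C6-C1, C5-C3 and C7-C8 drops to a single bond, and C3-C6 rises to a double bond. The changed group stands directly on C1 on both sides. On the left-hand side C1 is an end of the four-carbon chain; on the right-hand side C1 carries the new bond C1-C8, and the formyl group sits on the neighbouring ring atom C8.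

What is compared throughout is the electronic reaction energy in the gas phase; two reaction energies within 1.0 kcal/mol of each other are too close to call; otherwise the more negative one is named as the lower; right-hand side less left-hand side, taken between the separate, relaxed molecules of the two sides: that is either member's reaction energy; at neither level is a structure relaxed again: reactants and products stand as optimised at B3LYP-D3(BJ)/def2-SVP.

At M06-2X/def2-TZVP the reaction energy of the trifluoromethyl member is -45.0 kcal/mol and that of the ethylthio member -40.9 kcal/mol; the difference comes to 4.1 kcal/mol, and the lower value belongs to the trifluoromethyl member.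

The trifluoromethyl member has a reaction energy of -46.7 kcal/mol at ωB97M-V/def2-TZVP, the ethylthio member one of -43.5 kcal/mol, so that the trifluoromethyl member lies 3.2 kcal/mol lower.

The ethylthio member's reaction energy less the trifluoromethyl member's equals the energy of an exchange on paper, in which the ethylthio member's reaction runs forwards and the trifluoromethyl member's backwards.

Putting ωB97M-V/def2-TZVP in place of M06-2X/def2-TZVP shifts the trifluoromethyl member's reaction energy by -1.7 kcal/mol and the ethylthio member's by -2.6 kcal/mol; the difference reads +4.1 kcal/mol at M06-2X/def2-TZVP and +3.2 kcal/mol at ωB97M-V/def2-TZVP and so changes by 0.9 kcal/mol.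

For 3,579 pairs from 3,823 reactions of the class, this change of level shifts a reaction energy by 2.6 kcal/mol and the difference within a pair by 0.2 kcal/mol, median sizes; in eight pairs out of ten the difference changes by at most 0.4 kcal/mol; ranking is possible at M06-2X/def2-TZVP for 2,149 pairs: at ωB97M-V/def2-TZVP the ranking comes out the same in 2,058, opposite in none, too close to call in 91; this pair was itself counted.

For one more pair from the class, take the difference at ωB97M-V/def2-TZVP to be its value at M06-2X/def2-TZVP: within 0.4 kcal/mol of that value eight times out of ten; of the 2,149 ranked pairs the ranking survives in 2,058; one reaction energy alone shifts by 2.6 kcal/mol in the median, at least double the 0.2 kcal/mol of a difference; the counts compare one setting with the other and give no verdict on either level.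

In this pair the difference changes by 0.9 kcal/mol, outside the rule's 0.4 kcal/mol; at M06-2X/def2-TZVP as at ωB97M-V/def2-TZVP, the lower reaction energy belongs to the trifluoromethyl member.

How often such an estimate holds was counted on some computed cases of the class; for further cases it may hold less often.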